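`[H]/N=[C:1](/O)[CH:9](O)[C-:3]=[NH2+:4]`

The bond C1-C3 has to be made and the bond C1-C9 has to be broken in `[H]/N=[C:1](/O)[CH:9](O)[C-:3]=[NH2+:4]>>[H]/N=[C:1](O)\[C:3]([NH2:4])=[CH:9]\O`. The bonds that change in this step: a carbon-carbon bond forms, a carbon-carbon bond breaks, a carbon-carbon single bond becomes a double bond and a carbon-nitrogen double bond becomes a single bond; the members of its class, steps that start from one molecule, drawn from a public data set and recomputed here, share this pattern. In the steps of one class the same bonds change and the same ones share an atom; the members have at most 9 non-hydrogen atoms.

What is the reactant? It is one molecule, neutral overall, built on a chain of three carbons with C9 in the middle and C1 and C3 at the ends. As drawn it carries two formal charges: a negative one on C3 and a positive one on N4.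

What sits at each reacting atom? C1 bears a hydroxyl group and a nitrogen that is joined to it by a double bond and carries one hydrogen. C9 bears a hydroxyl group and one hydrogen. C3 bears no hydrogen: its two neighbours are C9 and N4. N4 is joined to C3 by a double bond and carries two hydrogens.

What do the reacting atoms form at the saddle point? C1, C3 and C9 form a three-membered ring there, and N4 lies outside it.

What is new in the product? C3 is now the middle atom of the chain, and it bears C1 through the new C1-C3 bond. C3-N4 drops to a single bond, which makes N4 an amino group. C3-C9 rises to a double bond, and C9 stands at the end of the chain. The two formal charges are gone.

B3LYP-D3(BJ)/def2-SVP for energies, geometries and harmonic frequencies alike, an ideal gas at 298.15 K and 1 atm; in this class one molecule passes through the saddle point, and barriers count from the minimum at the reactant end of the path. The Gibbs free energy of activation is the electronic barrier plus the changes in zero-point energy and thermal enthalpy, plus the entropy term, which is minus the temperature times the change in entropy. This step's barrier is 24.1 kcal/mol in electronic energy and 23.2 kcal/mol in free energy: a correction of -0.9 kcal/mol. Over 114 counted steps of the class: a median correction of -1.3 kcal/mol, -2.2 kcal/mol to -0.5 kcal/mol for four in five; this step's correction lies inside that range. On a further step of the class take 1.3 kcal/mol off the electronic barrier and keep a margin of 0.9 kcal/mol: that held in at least four of five counted steps. 24.1 kcal/mol less 1.3 kcal/mol leaves 22.8 kcal/mol; computed: 23.2 kcal/mol; the gap, 0.4 kcal/mol, lies inside the margin.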